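`CC(=O)c1cc(C(C)=O)c[n:2]c1.C[C:3](=[O:4])[O:6][OH:1]`

Look at the pyridine first. Its ring nitrogen, N2, carries no substituent, both ring carbons beside it bear hydrogen, and the two acetyl groups sit on the ring carbons beyond those. On the peracid, the oxygen O1 holds H1 and is joined to O6; O6 is joined to C3, and C3 also carries the carbonyl oxygen O4 and a methyl group. The whole change as drawn is `CC(=O)c1cc(C(C)=O)c[n:2]c1.C[C:3](=[O:4])[O:6][OH:1]>>CC(=O)c1cc(C(C)=O)c[n+:2]([O-:1])c1.C[C:3]([OH:4])=[O:6]`.

As drawn, from left to right, this step is an oxidation of a pyridine at nitrogen to its N-oxide by a peracid.

Reading the two sides, two bonds form and two break. N2-O1 forms and O1-O6 breaks, so O1 passes from the peracid to the ring nitrogen. O1-H1 breaks and H1-O4 forms, so the hydrogen ends up on the old carbonyl oxygen. In the same step C3-O4 drops to a single bond and O6-C3 rises to a double bond, which leaves a carboxylic acid beside the N-oxide.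

The saddle point and the minima on both sides were optimised at B3LYP-D3(BJ)/def2-SVP in the gas phase; each other level is a single point on those geometries. How high is the barrier to this oxygen transfer? How much energy comes free over the step? And how far do those numbers differ from one level to another?

Unless something else is named, an energy here is an electronic energy at B3LYP-D3(BJ)/def2-SVP in the gas phase and a barrier is counted from the separated molecules. The calculation finds a 14.9 kcal/mol barrier at B3LYP-D3(BJ)/def2-SVP in the gas phase, in electronic energy, above the separated molecules. For the overall step it has a reaction energy of -24.0 kcal/mol at B3LYP-D3(BJ)/def2-SVP in the gas phase, in electronic energy, between the separate, relaxed molecules of the two sides.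

Swapping the basis set brings us to B3LYP-D3(BJ)/6-31G(d). The single point there yields a 15.0 kcal/mol barrier at B3LYP-D3(BJ)/6-31G(d)//B3LYP-D3(BJ)/def2-SVP in the gas phase, in electronic energy, above the separated molecules. The step itself comes out with a reaction energy of -20.8 kcal/mol at B3LYP-D3(BJ)/6-31G(d)//B3LYP-D3(BJ)/def2-SVP in the gas phase, in electronic energy, between the separate, relaxed molecules of the two sides. As for the shift, in electronic energy in the gas phase, the change from B3LYP-D3(BJ)/def2-SVP to B3LYP-D3(BJ)/6-31G(d)//B3LYP-D3(BJ)/def2-SVP moves the barrier, counted from the separated molecules, by 0.1 kcal/mol: the two values count as about the same.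

Staying with that basis set, the next level is B3LYP/6-31G(d). Its single point yields a 17.7 kcal/mol barrier at B3LYP/6-31G(d)//B3LYP-D3(BJ)/def2-SVP in the gas phase, in electronic energy, above the separated molecules. For the overall step there is a reaction energy of -20.4 kcal/mol at B3LYP/6-31G(d)//B3LYP-D3(BJ)/def2-SVP in the gas phase, in electronic energy, between the separate, relaxed molecules of the two sides. Against the starting level, in electronic energy in the gas phase, the change from B3LYP-D3(BJ)/def2-SVP to B3LYP/6-31G(d)//B3LYP-D3(BJ)/def2-SVP raises the barrier, counted from the separated molecules, by 2.8 kcal/mol.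

The final level changes functional and basis set at once: ωB97M-V/def2-TZVP. Here the saddle point stands at a 25.0 kcal/mol barrier at ωB97M-V/def2-TZVP//B3LYP-D3(BJ)/def2-SVP in the gas phase, in electronic energy, above the separated molecules. The step carries a reaction energy of -19.7 kcal/mol at ωB97M-V/def2-TZVP//B3LYP-D3(BJ)/def2-SVP in the gas phase, in electronic energy, between the separate, relaxed molecules of the two sides. Set beside the starting level, in electronic energy in the gas phase, the change from B3LYP-D3(BJ)/def2-SVP to ωB97M-V/def2-TZVP//B3LYP-D3(BJ)/def2-SVP raises the barrier, counted from the separated molecules, by 10.1 kcal/mol.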